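Start with what sits on the reacting atoms. In the nitrone `C/[N+:8]([O-:3])=[CH:5]/C1CC1`, N8 carries a methyl group and a positive formal charge, O3 carries the negative formal charge, and C5 carries one hydrogen and a cyclopropyl group. The partner `C1[CH:2]=[CH:1]1` is cyclopropene: C1 and C2 are joined by the double bond, each carries one hydrogen, and both are bonded to the methylene carbon of the three-membered ring. The product side is one molecule, `C[N:8]1[O:3][C@H:1]2C[C@H:2]2[C@H:5]1C1CC1`. The step drawn here, read from left to right, is a 1,3-dipolar cycloaddition of a nitrone to an alkene.

Two bonds form: C5-C2 forms between the nitrone carbon and one alkene carbon, and O3-C1 forms between the nitrone oxygen and the other alkene carbon. The double bond C5-N8 drops to a single bond, and the double bond C2-C1 drops to a single bond. N8, O3, C1, C2 and C5 make up a new five-membered ring, and this ring shares the C2-C1 edge with the three-membered ring. The formal charges on N8 and O3 are gone on the product side. C1, C2 and C5 are each drawn as a stereocentre in the product.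

A reaction energy is the difference between the separate, relaxed molecules of the two sides; the geometries come from B3LYP-D3(BJ)/def2-SVP and stay the same at both levels; the energies are electronic, in the gas phase. This step's reaction energy reads -54.9 kcal/mol at M06-2X/def2-TZVP and -57.6 kcal/mol at ωB97M-V/def2-TZVP: the reaction energy shifts by -2.7 kcal/mol. Within the class, over 482 counted steps, the same change of level shifts the reaction energy by -1.6 kcal/mol in the median, by -2.5 kcal/mol to -0.8 kcal/mol in eight of ten; this step is among those counted and lies under that span. With a further step of this class in hand, take 1.6 kcal/mol off the value at M06-2X/def2-TZVP, and the result estimates that step's reaction energy at ωB97M-V/def2-TZVP, with a margin of 0.9 kcal/mol (how far that span reaches from its median); the margin is on the shift between the two levels alone, not on how accurate either level is. On this step: -54.9 kcal/mol less 1.6 kcal/mol gives -56.5 kcal/mol; at ωB97M-V/def2-TZVP the calculation gives -57.6 kcal/mol; the difference, 1.1 kcal/mol, is outside the margin.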